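Let us start with what is drawn. The nucleophile `C[C:6](=O)[O-:1]` carries its formal negative charge on O1, and O1 sits on the carbonyl carbon C6, which also bears a methyl group and the second oxygen. The electrophile `CC[CH:9]([Br:7])CC` has the bromine Br7 on C9, and C9 holds one hydrogen and two ethyl groups. To reach `CC[CH:9](CC)[O:1][C:6](C)=O` and `[Br-:7]`, O1-C9 forms and C9-Br7 breaks, all in the same step.

What would one say from the structures alone? The forecaster reasoned that a carboxylate shares its charge over two oxygens, and it reasoned that this should make the attack harder than an alkoxide's. The forecaster thought the two ethyl groups on the secondary carbon would hamper the approach opposite the bromine to a moderate degree. Bromide was thought to be a good leaving group that would ease the step somewhat. The forecaster assumed that counting from the complex of anion and bromide, already stabilised, would add to the climb. For the reaction energy, the forecaster argued that a carbon-oxygen bond of an ester should be stronger than the carbon-bromine bond given up, and it expected the released halide to be well accommodated by the polar medium. The forecaster judged that the delocalisation given up by the carboxylate would temper that gain.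

Now we need a convention before we write any energy on the board: barriers are counted from the complex of the two partners; the geometries were optimised in that medium too; unless something else is named they are given in electronic energy, in a conductor-like polarizable continuum model of acetonitrile, at ωB97M-V/def2-TZVP//B3LYP-D3(BJ)/ma-def2-SVP (with p functions on hydrogen). For the saddle point the calculation gives a 15.1 kcal/mol barrier in electronic energy above the complex of the two partners at ωB97M-V/def2-TZVP//B3LYP-D3(BJ)/ma-def2-SVP (with p functions on hydrogen) in a conductor-like polarizable continuum model of acetonitrile. On the height of the climb, the blind forecast of 25.0 kcal/mol for the barrier in electronic energy above the complex of the two partners at ωB97M-V/def2-TZVP//B3LYP-D3(BJ)/ma-def2-SVP (with p functions on hydrogen) in a conductor-like polarizable continuum model of acetonitrile was 9.9 kcal/mol too high. The two ends of the path are separated by a reaction energy in electronic energy between the minima at the two ends of the path at ωB97M-V/def2-TZVP//B3LYP-D3(BJ)/ma-def2-SVP (with p functions on hydrogen) in a conductor-like polarizable continuum model of acetonitrile that comes to -24.6 kcal/mol. The blind forecast of -12.0 kcal/mol for the reaction energy in electronic energy between the minima at the two ends of the path at ωB97M-V/def2-TZVP//B3LYP-D3(BJ)/ma-def2-SVP (with p functions on hydrogen) in a conductor-like polarizable continuum model of acetonitrile was 12.6 kcal/mol too high.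

That is one way of quoting the barrier, and we can walk through the others for the same saddle point. With the vibrations at their zero-point level we obtain a 14.3 kcal/mol barrier in electronic energy with zero-point energy above the complex of the two partners at ωB97M-V/def2-TZVP//B3LYP-D3(BJ)/ma-def2-SVP (with p functions on hydrogen) in a conductor-like polarizable continuum model of acetonitrile. Thermal terms come next, and going from electronic energy to enthalpy at B3LYP-D3(BJ)/ma-def2-SVP (with p functions on hydrogen) in a conductor-like polarizable continuum model of acetonitrile lowers the barrier, counted from the complex of the two partners, by 1.1 kcal/mol. Adding the entropy term in the plain harmonic way, we arrive at a 15.7 kcal/mol barrier in free energy (harmonic, 1 atm) above the complex of the two partners at ωB97M-V/def2-TZVP//B3LYP-D3(BJ)/ma-def2-SVP (with p functions on hydrogen) in a conductor-like polarizable continuum model of acetonitrile. The treatment of low modes after Grimme lets the entropy of each vibration lie between that of a harmonic oscillator and that of a free rotor, closer to the rotor the softer the vibration is, while zero-point energy and enthalpy stay harmonic. Treated that way, the same saddle point has a 14.8 kcal/mol barrier in free energy (low modes after Grimme, 1 atm) above the complex of the two partners at ωB97M-V/def2-TZVP//B3LYP-D3(BJ)/ma-def2-SVP (with p functions on hydrogen) in a conductor-like polarizable continuum model of acetonitrile. Finally the standard state: with the concentration convention changed we write a 14.8 kcal/mol barrier in free energy (low modes after Grimme, 1 M) above the complex of the two partners at ωB97M-V/def2-TZVP//B3LYP-D3(BJ)/ma-def2-SVP (with p functions on hydrogen) in a conductor-like polarizable continuum model of acetonitrile.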